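Let me take the step as drawn: `C[C:2]#[N+:3][C-:6](CC#N)[CH:7]=[CH2:9]>>C[C:2]1=[N:3][C:6](CC#N)=[CH:7][CH2:9]1`. C2-C9 has to be made. That is the one new bond, and nothing is drawn as breaking. The rest is a shift of bonds along the chain. C2 is joined to N3, N3 to C6, C6 to C7 and C7 to C9, so C2-C9 closes a ring. C7-C9 drops to a single bond. C6-C7 rises to a double bond. C2-N3 goes from triple to double. The formal plus on N3 and the formal minus on C6 are both gone in the product. The methyl group stays on C2, and the cyanomethyl group stays on C6. The product is drawn with a five-membered ring.

The step drawn here, read from left to right, is a 1,5-electrocyclisation of a C-vinyl nitrile ylide.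

Now I list what I have to settle. How high is the barrier to this closure? From which starting point do I count it? How far does the number move when I change the level on the same geometries? And where does the step lead?

I take the height now, and for that I need a convention. What follows is electronic energy at ωB97M-V/def2-TZVP on geometries from B3LYP-D3(BJ)/def2-SVP in the gas phase wherever nothing else is named, with each barrier counted from the reactant at its lowest located minimum. For the closure of C2-C9 the calculation finds a 9.8 kcal/mol barrier in electronic energy above the reactant at its lowest located minimum at ωB97M-V/def2-TZVP//B3LYP-D3(BJ)/def2-SVP in the gas phase. That is my reference.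

Next comes the starting point. The saddle point stays put, and I move the zero to the other minimum on offer. From there I get an 8.7 kcal/mol barrier in electronic energy above the minimum at the reactant end of the path at ωB97M-V/def2-TZVP//B3LYP-D3(BJ)/def2-SVP in the gas phase.

Now I go back to my original zero and turn to the level of theory. On the geometries optimised at B3LYP-D3(BJ)/def2-SVP, the saddle point's and those of the minima on both sides, the barrier in electronic energy above the reactant at its lowest located minimum in the gas phase comes to 13.1 kcal/mol at B3LYP-D3(BJ)/def2-SVP, 13.1 kcal/mol at M06-2X/def2-TZVP, 12.3 kcal/mol at PBE0-D3(BJ)/def2-SVP and 9.8 kcal/mol at ωB97M-V/def2-TZVP. I hold the geometry's own level fixed and compare the other two with it, one at a time. Going from B3LYP-D3(BJ)/def2-SVP to M06-2X/def2-TZVP//B3LYP-D3(BJ)/def2-SVP, in electronic energy in the gas phase, moves the barrier, counted from the reactant at its lowest located minimum, by 0.0 kcal/mol, which counts as about the same. Going from B3LYP-D3(BJ)/def2-SVP to PBE0-D3(BJ)/def2-SVP//B3LYP-D3(BJ)/def2-SVP, in electronic energy in the gas phase, moves the barrier, counted from the reactant at its lowest located minimum, by 0.8 kcal/mol, which counts as about the same.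

That leaves the end of the path. I record a -43.6 kcal/mol reaction energy in electronic energy between the minima at the two ends of the path at B3LYP-D3(BJ)/def2-SVP in the gas phase. I also record a -53.4 kcal/mol reaction energy in electronic energy between the minima at the two ends of the path at ωB97M-V/def2-TZVP//B3LYP-D3(BJ)/def2-SVP in the gas phase.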